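`c12cc(C)c(c[c:5]1[C@H:1]([C:7]([NH:3][c:4]1nccn[cH:2]1)=[O:8])SCC2=O)C`

A: On one side of C7-N3 sits C1, which carries the ring sulfur and the aryl carbon C5; on the other side N3 carries H3 and the pyrazine ring through C4.

B: Here is the whole molecule, with O8 on C7 and methyl groups on the benzene ring: `c12cc(C)c(c[c:5]1[C@H:1]([C:7]([NH:3][c:4]1nccn[cH:2]1)=[O:8])SCC2=O)C`

A: No bond forms or breaks: this is a turn about the bond from carbon to nitrogen of an N-aryl amide.

B: The moving part is C7-N3, with the pyrazine ring riding on N3.

A: The neural network potential OrbMol v2 supplied both geometries and energies.

B: A blind forecast came first, and it saw the drawing, the kind of step and a note on the starting form, and no number. The forecaster took the start as the normal extended amide, with C4 on the O8 side, H3 pointing away, and the hydrogen on C2 touching O8 in a weak attractive contact that kept the ring coplanar. It judged that the end pushed the pyrazine toward the crowded C1, twisted the ring, lost that contact and aligned the dipoles less well, and it therefore placed the end clearly above the start, by more than in a plain anilide. It traced the barrier to breaking the overlap of the nitrogen lone pair with the carbonyl, and reasoned that the pyrazine already competed for that lone pair and could take it fully in the twisted saddle, which argued for a barrier below that of an alkyl amide. It weighed the electron-withdrawing sulfur next to the carbonyl as a faint push the other way. For the axis it pictured C7-N3 stretching toward the saddle yet stopping a bit short of a pure single bond, held by the nitrogen's bond to the aryl ring and the carbonyl's pull.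

A: Gas-phase electronic energy is meant, measured from the starting form.

B: The calculation finds a 9.6 kcal/mol barrier.

A: One initial conformer stands behind the barrier.

B: The step ends 2.1 kcal/mol above its start, which leaves 7.5 kcal/mol for the reverse step.

A: The guess for the barrier, 16.5 kcal/mol, proved 6.9 kcal/mol too high. The guess for end minus start, 5.5 kcal/mol, ended up 3.4 kcal/mol too high. Which atoms hold the side of O8?

B: The side of O8 is held by C4 in the first minimum and by H3 in the second minimum. At the transition state C4 and H3 straddle the carbonyl plane and lean toward O8.

A: Just one of the two ways over the top was calculated.

B: How far do the torsions travel?

A: The torsion O8-C7-N3-H3 runs from about 165° in the first minimum to 84° in the transition structure and to about 0° in the second minimum. The torsion O8-C7-N3-C4 passes from about 0° through -58° in the transition structure to about -145°.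

B: And how does C7-N3 itself respond?

A: At the saddle point C7-N3 measures 1.45 Å; it is 1.37 Å in the first minimum and 1.39 Å in the second minimum. For the axis at the transition state the forecast came to 1.43 Å, 0.02 Å too short.

B: What does N3 do on the way?

A: The sum of the three bond angles at N3 reads about 350° at the saddle point, against 359° in the first minimum and 351° in the second minimum.

B: What turns along with the axis?

A: A turn about C1-C7 comes with the motion. At the saddle point the torsion angle C5-C1-C7-O8 comes to 111°; it is about 45° in the first minimum and about 145° in the second minimum. A turn about N3-C4 comes with the motion. At the transition state the departure from flat about N3-C4 comes to about 25°; it is about 45° in the first minimum and about 45° in the second minimum. The forecaster's guess that the pyrazine ring starts out coplanar did not hold for this conformer.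

B: And C7-C1?

A: In the first minimum C7-C1 is 1.55 Å, at the saddle point 1.51 Å, in the second minimum 1.53 Å.

B: OrbMol v2 imitates ωB97M-V in def2-TZVPD.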